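In `C[Si:8](C)(C)[O:6]/[CH:4]=[CH:5]\[CH:1]=[N:9]\c1ccoc1>>C[Si:8](C)(C)[N:9](c1ccoc1)/[CH:1]=[CH:5]\[CH:4]=[O:6]` the bond to make is N9-Si8 and the bond to break is O6-Si8. The silicon carries its three methyl groups across unchanged, and N9 keeps its furan ring. The chain between the oxygen and the nitrogen has to rewrite itself: C1-C5 rises to a double bond, C4-O6 rises to a double bond, N9-C1 drops to a single bond, and C5-C4 drops to a single bond. The step drawn here, read from left to right, is a 1,5-shift of a silyl group from oxygen to nitrogen.

Note to self on the geometries: the saddle point and the minima on both sides were optimised at B3LYP-D3(BJ)/def2-SVP, and every other level in these notes is a single point on those geometries. Open questions: how high is the barrier for taking the silicon from O6 to N9, what reaction energy goes with it, and how far do both numbers differ from level to level?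

Energies are given in electronic energy at B3LYP-D3(BJ)/def2-SVP in the gas phase, unless something else is named, and a barrier is counted from the reactant at its lowest located minimum. For this step the calculation gives a 12.3 kcal/mol barrier in electronic energy above the reactant at its lowest located minimum at B3LYP-D3(BJ)/def2-SVP in the gas phase. The step also comes with a reaction energy in electronic energy between the separate, relaxed molecules of the two sides at B3LYP-D3(BJ)/def2-SVP in the gas phase that comes to 2.7 kcal/mol.

Now the single points, one name after another. The first of them, with the same basis set, yields a 15.3 kcal/mol barrier in electronic energy above the reactant at its lowest located minimum at B3LYP/def2-SVP//B3LYP-D3(BJ)/def2-SVP in the gas phase. Beside it stands a reaction energy in electronic energy between the separate, relaxed molecules of the two sides at B3LYP/def2-SVP//B3LYP-D3(BJ)/def2-SVP in the gas phase that comes to 5.7 kcal/mol. Set against B3LYP-D3(BJ)/def2-SVP, B3LYP/def2-SVP//B3LYP-D3(BJ)/def2-SVP raises the barrier, counted from the reactant at its lowest located minimum, by 3.0 kcal/mol, both in electronic energy in the gas phase.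

Next comes a pair of single points, and it opens with a 10.3 kcal/mol barrier in electronic energy above the reactant at its lowest located minimum at PBE0-D3(BJ)/def2-SVP//B3LYP-D3(BJ)/def2-SVP in the gas phase. Its partner number for the step is a reaction energy in electronic energy between the separate, relaxed molecules of the two sides at PBE0-D3(BJ)/def2-SVP//B3LYP-D3(BJ)/def2-SVP in the gas phase that comes to 1.6 kcal/mol. Set against B3LYP-D3(BJ)/def2-SVP, PBE0-D3(BJ)/def2-SVP//B3LYP-D3(BJ)/def2-SVP lowers the barrier, counted from the reactant at its lowest located minimum, by 2.1 kcal/mol, both in electronic energy in the gas phase. The second member of the pair has an 11.9 kcal/mol barrier in electronic energy above the reactant at its lowest located minimum at PBE0-D3(BJ)/def2-TZVP//B3LYP-D3(BJ)/def2-SVP in the gas phase. With that barrier goes a reaction energy in electronic energy between the separate, relaxed molecules of the two sides at PBE0-D3(BJ)/def2-TZVP//B3LYP-D3(BJ)/def2-SVP in the gas phase that comes to 3.8 kcal/mol. Set against B3LYP-D3(BJ)/def2-SVP, PBE0-D3(BJ)/def2-TZVP//B3LYP-D3(BJ)/def2-SVP moves the barrier, counted from the reactant at its lowest located minimum, by 0.5 kcal/mol, which counts as about the same, both in electronic energy in the gas phase.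

Back to the original basis set with a new functional, where the computed value is a 12.6 kcal/mol barrier in electronic energy above the reactant at its lowest located minimum at ωB97X-D/def2-SVP//B3LYP-D3(BJ)/def2-SVP in the gas phase. For the two sides of the step I note a reaction energy in electronic energy between the separate, relaxed molecules of the two sides at ωB97X-D/def2-SVP//B3LYP-D3(BJ)/def2-SVP in the gas phase that comes to 1.8 kcal/mol. Set against B3LYP-D3(BJ)/def2-SVP, ωB97X-D/def2-SVP//B3LYP-D3(BJ)/def2-SVP moves the barrier, counted from the reactant at its lowest located minimum, by 0.3 kcal/mol, which counts as about the same, both in electronic energy in the gas phase.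

The final single point on my list brings a 14.1 kcal/mol barrier in electronic energy above the reactant at its lowest located minimum at M06-2X/def2-TZVP//B3LYP-D3(BJ)/def2-SVP in the gas phase. Its entry for the two sides is a reaction energy in electronic energy between the separate, relaxed molecules of the two sides at M06-2X/def2-TZVP//B3LYP-D3(BJ)/def2-SVP in the gas phase that comes to 5.1 kcal/mol. Set against B3LYP-D3(BJ)/def2-SVP, M06-2X/def2-TZVP//B3LYP-D3(BJ)/def2-SVP raises the barrier, counted from the reactant at its lowest located minimum, by 1.7 kcal/mol, both in electronic energy in the gas phase.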